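`Clc1ccc([C@@H:9]2[CH:4]=[CH:1][CH2:8][N:3]=[N:6]2)cc1`

Two bonds have to break, C9-N6 and C8-N3, and both belong to the ring of `Clc1ccc([C@@H:9]2[CH:4]=[CH:1][CH2:8][N:3]=[N:6]2)cc1`. Read round that ring, the atoms run C9, C4, C1, C8, N3, N6 and back to C9, six in all. C9 carries the chlorophenyl group and one hydrogen, C8 is a methylene carbon, C4 and C1 share the carbon-carbon double bond, and N3 and N6 share the nitrogen-nitrogen double bond. Atoms that stand apart in the ring do not become joined. The remaining changes are changes of bond order: C9-C4 rises to a double bond, C1-C8 rises to a double bond, C4-C1 drops to a single bond, and N3-N6 becomes the triple bond of `N#N`. The carbon chain leaves as `[CH2:8]=[CH:1]/[CH:4]=[CH:9]\c1ccc(Cl)cc1`, with the chlorophenyl group on C9 and a methylene end at C8. As drawn, from left to right, this step is a retro-Diels-Alder loss of dinitrogen from a 3,6-dihydropyridazine to a diene.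

What stands open is the height of the saddle point between these structures, and what a quoted height stands for. How high is it? Which number belongs to which method? If the geometries stay fixed, how far does the number move when only the method for the energy is exchanged? Any height needs a zero, a kind of energy, a method and a medium. Barriers are counted from the reactant at its lowest located minimum; unless something else is named they are given in electronic energy, in the gas phase, at ωB97M-V/def2-TZVP//B3LYP-D3(BJ)/def2-SVP. On this footing the step has a barrier of 13.1 kcal/mol in electronic energy above the reactant at its lowest located minimum at ωB97M-V/def2-TZVP//B3LYP-D3(BJ)/def2-SVP in the gas phase. That is one number for one saddle point. Now the geometries stay and the method for the energy changes. Keeping the structures of the saddle point and of the minima on both sides as B3LYP-D3(BJ)/def2-SVP gave them, the barrier in electronic energy above the reactant at its lowest located minimum in the gas phase is 8.6 kcal/mol at B3LYP-D3(BJ)/def2-SVP, 11.4 kcal/mol at M06-2X/6-311+G(d,p), 12.4 kcal/mol at PBE0-D3(BJ)/def2-SVP, 13.2 kcal/mol at ωB97X-D/6-311+G(d,p) and 13.1 kcal/mol at ωB97M-V/def2-TZVP. All five values belong to one saddle point. The same comparison can also be quoted as shifts, with the method that produced the geometries as the reference. First, set against B3LYP-D3(BJ)/def2-SVP, M06-2X/6-311+G(d,p)//B3LYP-D3(BJ)/def2-SVP raises the barrier, counted from the reactant at its lowest located minimum, by 2.9 kcal/mol, both in electronic energy in the gas phase. Next, set against B3LYP-D3(BJ)/def2-SVP, PBE0-D3(BJ)/def2-SVP//B3LYP-D3(BJ)/def2-SVP raises the barrier, counted from the reactant at its lowest located minimum, by 3.9 kcal/mol, both in electronic energy in the gas phase. Last, set against B3LYP-D3(BJ)/def2-SVP, ωB97X-D/6-311+G(d,p)//B3LYP-D3(BJ)/def2-SVP raises the barrier, counted from the reactant at its lowest located minimum, by 4.7 kcal/mol, both in electronic energy in the gas phase.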